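`C[C:1](=[O:9])[CH:6]=[C:7]=[O:8].C[C:2](c1cccc(C(F)(F)F)c1)=[O:10]>>C[C:1]1=[CH:6][C:7](=[O:8])[O:10][C@:2](C)(c2cccc(C(F)(F)F)c2)[O:9]1`

`Cl[C:1]([CH:6]=[C:7]=[O:8])=[O:9].C[C:2](c1cccc(C(F)(F)F)c1)=[O:10]>>C[C@@:2]1(c2cccc(C(F)(F)F)c2)[O:9][C:1](Cl)=[CH:6][C:7](=[O:8])[O:10]1`

The pair shown is made of two reactions of a single class: from left to right as drawn, a [4+2] cycloaddition of an alpha-oxoketene with a carbonyl compound to a 1,3-dioxin-4-one each time.

The single change between the two drawings is the group on C1: the methyl member carries a methyl group there, the chloro member a chlorine atom. On the left-hand side of each reaction stand two separate molecules. One is the alpha-oxoketene, in which C1 is double-bonded to O9 and joined by a single bond to C6, while C6 is double-bonded to C7 and C7 to O8. The other is a ketone, with C2 double-bonded to O10 and bearing a methyl group and a benzene ring with a trifluoromethyl group. On the right-hand side stands one molecule with a six-membered ring. Its ring atoms, in order, are C1, C6, C7, O10, C2 and O9. Two bonds form, O9-C2 and C7-O10, and these tie the two molecules into that ring. O9-C1, C6-C7 and C2-O10 each drops to a single bond, and C1-C6 rises to a double bond. C2 carries four single bonds on the right-hand side, two of them to oxygen. The changed group sits directly on C1 on both sides: it stands on an atom whose bonds change, next to C6 and next to O9, one of the two atoms of the new bond O9-C2.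

Neither the kind of energy nor the medium changes: each number is an electronic reaction energy in the gas phase; reactants and products keep the structures optimised at B3LYP-D3(BJ)/def2-SVP, at whichever level their energy is computed; lower means further towards the negative; at 1.0 kcal/mol or less apart, two reaction energies are too close to call; one definition serves both members: right-hand side less left-hand side, taken between the separate, relaxed molecules of the two sides. At B3LYP-D3(BJ)/def2-SVP the methyl member shows a reaction energy of -29.4 kcal/mol, the chloro member one of -17.4 kcal/mol, so that the methyl member lies 12.0 kcal/mol lower. The reaction energies at B3LYP-D3(BJ)/def2-TZVP are -22.1 kcal/mol (the methyl member) and -10.7 kcal/mol (the chloro member), so that the methyl member lies 11.4 kcal/mol lower. The chloro member's reaction energy less the methyl member's equals the energy of an exchange on paper, in which the chloro member's reaction runs forwards and the methyl member's backwards. Between B3LYP-D3(BJ)/def2-SVP and B3LYP-D3(BJ)/def2-TZVP the shifts in reaction energy are +7.3 kcal/mol for the methyl member, +6.7 kcal/mol for the chloro member; the difference between the two changes by 0.6 kcal/mol, from +12.0 kcal/mol to +11.4 kcal/mol. In this class, where 824 pairs of 468 reactions are counted, one reaction energy shifts by 7.5 kcal/mol and a pair's difference by 0.5 kcal/mol (median sizes); in eight pairs out of ten the difference changes by 1.0 kcal/mol at most; a lower member is named at B3LYP-D3(BJ)/def2-SVP in 551 pairs; at B3LYP-D3(BJ)/def2-TZVP that member stays lower in 502, gives way in none, and the call is too close in 49; that count includes this pair. For a pair of the class that was not counted, carry the difference at B3LYP-D3(BJ)/def2-SVP over unchanged; eight times out of ten the difference at B3LYP-D3(BJ)/def2-TZVP lies within 1.0 kcal/mol of that; in 502 of the 551 ranked pairs the lower member stays the same; single reaction energies are shifted at least twice as much, 7.5 kcal/mol against 0.5 kcal/mol in the median; whether either level is right in itself, these counts do not say. The rule, applied to this pair, misses by 0.6 kcal/mol, within the 1.0 kcal/mol allowed; the ranking is the same both times: the methyl member lies lower at B3LYP-D3(BJ)/def2-SVP and at B3LYP-D3(BJ)/def2-TZVP.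

How often such an estimate holds was counted on some computed cases of the class; for further cases it may hold less often.

On the same geometries the more reliable ωB97M-V/def2-TZVP gives reaction energies of -29.0 kcal/mol for the methyl member and -18.7 kcal/mol for the chloro member.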